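Two molecules meet in `CC(=O)O[C:9]([CH:8]=[CH2:4])=[CH2:7].C[C:6](C)=[CH:5][N+](=O)[O-]>>CC(=O)O[C:9]1=[CH:8][CH2:4][C@H:5]([N+](=O)[O-])[C:6](C)(C)[CH2:7]1`. In `[CH2:4]=[CH:8][C:9](=[CH2:7])OC(C)=O`, the acetoxy group sits on C9, and C9 is bonded to the methylene end C7. The other methylene end, C4, is bonded to C8, and both ends carry only hydrogen. In `C[C:6](C)=[CH:5][N+](=O)[O-]`, the nitro group sits on C5 and two methyl groups sit on C6.

Which bonds change as drawn? Two bonds form, C4-C5 and C7-C6. C8-C9 rises to a double bond, and C4-C8, C9-C7 and C5-C6 each drop to a single bond. The product `CC(=O)O[C:9]1=[CH:8][CH2:4][C@H:5]([N+](=O)[O-])[C:6](C)(C)[CH2:7]1` contains a ring of six atoms, with the nitro group on C5 and both methyl groups on C6.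

The step drawn here, read from left to right, is a Diels-Alder reaction.

How high is the barrier of this one saddle point, and which number answers that question? Energies are given in electronic energy at ωB97M-V/def2-TZVP//B3LYP-D3(BJ)/def2-SVP in the gas phase and a barrier is counted from the separated molecules, unless something else is named. On that footing, the calculation places the saddle point at a 20.3 kcal/mol barrier in electronic energy above the separated molecules at ωB97M-V/def2-TZVP//B3LYP-D3(BJ)/def2-SVP in the gas phase.

What happens to that figure when the kind of energy changes? The zero-point correction brings a 22.1 kcal/mol barrier in electronic energy with zero-point energy above the separated molecules at ωB97M-V/def2-TZVP//B3LYP-D3(BJ)/def2-SVP in the gas phase. The enthalpy comes out as a 21.2 kcal/mol barrier in enthalpy above the separated molecules at ωB97M-V/def2-TZVP//B3LYP-D3(BJ)/def2-SVP in the gas phase. The free energy comes next, with a 36.7 kcal/mol barrier in free energy (harmonic, 1 atm) above the separated molecules at ωB97M-V/def2-TZVP//B3LYP-D3(BJ)/def2-SVP in the gas phase. The treatment of the low modes brings a 37.0 kcal/mol barrier in free energy (low modes after Grimme, 1 atm) above the separated molecules at ωB97M-V/def2-TZVP//B3LYP-D3(BJ)/def2-SVP in the gas phase.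

Does the standard state matter as well? A standard state for dissolved molecules is the reference concentration at which the free energy of each species is quoted. On that reference, the harmonic treatment brings a 34.8 kcal/mol barrier in free energy (harmonic, 1 M) above the separated molecules at ωB97M-V/def2-TZVP//B3LYP-D3(BJ)/def2-SVP in the gas phase. The low-mode treatment brings a 35.1 kcal/mol barrier in free energy (low modes after Grimme, 1 M) above the separated molecules at ωB97M-V/def2-TZVP//B3LYP-D3(BJ)/def2-SVP in the gas phase.

What remains of the barrier when the geometries stay fixed and the method changes? Here, one set of structures, the saddle point and the minima on both sides as optimised at B3LYP-D3(BJ)/def2-SVP, gives a barrier in electronic energy above the separated molecules in the gas phase of 13.3 kcal/mol at B3LYP-D3(BJ)/def2-SVP, 15.7 kcal/mol at M06-2X/6-31G(d), 19.7 kcal/mol at M06-2X/def2-TZVP, 21.8 kcal/mol at ωB97X-D/def2-TZVP and 20.3 kcal/mol at ωB97M-V/def2-TZVP. Taking the methods in turn, going from B3LYP-D3(BJ)/def2-SVP to M06-2X/6-31G(d)//B3LYP-D3(BJ)/def2-SVP, in electronic energy in the gas phase, raises the barrier, counted from the separated molecules, by 2.4 kcal/mol. Next, going from B3LYP-D3(BJ)/def2-SVP to M06-2X/def2-TZVP//B3LYP-D3(BJ)/def2-SVP, in electronic energy in the gas phase, raises the barrier, counted from the separated molecules, by 6.4 kcal/mol. For the remaining range-separated method, going from B3LYP-D3(BJ)/def2-SVP to ωB97X-D/def2-TZVP//B3LYP-D3(BJ)/def2-SVP, in electronic energy in the gas phase, raises the barrier, counted from the separated molecules, by 8.5 kcal/mol.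

Where does the step lead?

The step has a reaction energy of -44.3 kcal/mol in electronic energy between the minima at the two ends of the path at ωB97M-V/def2-TZVP//B3LYP-D3(BJ)/def2-SVP in the gas phase.

It also has a reaction energy of -37.9 kcal/mol in electronic energy between the minima at the two ends of the path at B3LYP-D3(BJ)/def2-SVP in the gas phase. The transition state computed for this step is the endo one.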